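Take the reaction as drawn, and start with what sits at its reacting atoms: `O=[C:2]=[CH:4]Cl.O=[C:6]=[CH:3]C(F)(F)F>>O=[C:2]1[C@@H:4](Cl)[C:6](=O)[C@H:3]1C(F)(F)F`. As drawn, from left to right, this step is a [2+2] cycloaddition of two ketenes to a cyclobutane-1,3-dione. What is the left-hand molecule? It is chloroketene: C4 carries one hydrogen and a chlorine, and its double bond runs to C2, the carbon that holds the oxygen. And the right-hand one? It is trifluoromethylketene: C3 carries one hydrogen and the trifluoromethyl group, and its double bond runs to C6, the carbon that holds the other oxygen. Which bonds change? Two bonds form, each between the two molecules. C4-C6 forms, joining the chlorine-bearing carbon to the oxygen-bearing carbon of the partner. C2-C3 forms, joining the remaining pair of carbons. Within each molecule, a double bond gives way: C4-C2 drops to a single bond, and C3-C6 drops to a single bond. What do you have in the product? You have a four-membered carbon ring, with the carbonyl carbons C2 and C6 separated on each side by C4 and C3. The drawing specifies a configuration at C4 and at C3. The structures are the gas-phase ones throughout, and a solvent model is laid on them in single-point calculations; every barrier is taken from the separated molecules; the level is B3LYP-D3(BJ)/def2-SVP throughout, and the kind of energy is electronic. This step has a barrier of 12.8 kcal/mol in the gas phase and one of 7.5 kcal/mol in a conductor-like polarizable continuum model of acetonitrile: the change of medium shifts the barrier by -5.3 kcal/mol. Among the steps counted for the class, 45 in all, the median of the shifts is -4.7 kcal/mol, and -6.5 kcal/mol to -3.3 kcal/mol is the span of eight in ten; this step does not belong to those counted and lies within that span. With a further step of the class in view, take 4.7 kcal/mol off its barrier in the gas phase to estimate the one in the conductor-like model of acetonitrile; that estimate has a margin of 1.8 kcal/mol (so far does the span reach from its median); what the margin covers is the shift's spread among the counted steps, not a model's error. Worked through for this step, 12.8 kcal/mol less 4.7 kcal/mol equals 8.1 kcal/mol, beside 7.5 kcal/mol computed in the conductor-like model of acetonitrile, and that leaves 0.6 kcal/mol, inside the margin; with nothing taken off the gap would be 5.3 kcal/mol.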